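The opening thought on seeing the structures concerns the five-membered ring drawn in `C=C/[CH:7]=[N+:2](/C)[CH2-:1].C[C:3]#[C:5]C(F)(F)F>>C=C[C@@H:7]1[N:2](C)[CH2:1][C:5](C(F)(F)F)=[C:3]1C`. The step drawn here, read from left to right, is a 1,3-dipolar cycloaddition of an azomethine ylide to an alkyne. Partner A is `C=C/[CH:7]=[N+:2](\[CH2-:1])C`, which bears C1, N2 and C7, and partner B is `C[C:3]#[C:5]C(F)(F)F`, which bears C3 and C5. Two new bonds form, C1-C5 and C7-C3. In partner A, C1 is a bare methylene end, C7 carries the vinyl group, and N2 stands between them with its formal positive charge. In partner B, C5 carries the trifluoromethyl group and C3 carries the methyl group. C3-C5 is a triple bond in partner B and a double bond in the ring of the product, and N2-C7 is a double bond in partner A and a single bond in that ring.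

The forecaster reasoned that C1 would be the most nucleophilic end of the dipole. It reasoned that the vinyl group would spread the negative charge at C7. The forecaster argued that the trifluoromethyl group would drain electron density from C5 and make that carbon the better acceptor, which is probably mistaken, since this group usually makes the far carbon, here C3, the more electrophilic one. The methyl group at C3 was thought to donate electron density. The forecaster concluded that the most nucleophilic end should pair with the most electrophilic alkyne carbon, which it took to be C5. From that pairing one would expect a shorter C1-C5 and a longer C7-C3 at the transition state. Both distances should stay well beyond their final single-bond values, and the transition state should lie early on the path. The forecaster pictured a geometry that would still resemble the separated partners. The dipole was thought to be high-lying and reactive, and the alkyne should be a decent acceptor. The forecaster reasoned that the barrier would also include the entropic cost of organizing the two pieces.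

Turning to the calculation, the path runs in one stage. At the saddle point the optimised structure has C7-C3 at 2.73 Å at the transition state. The forecast of 2.48 Å for C7-C3 proved 0.25 Å too short. The other forming bond appears as C1-C5 at 2.37 Å. The forecast of 2.22 Å for C1-C5 proved 0.15 Å too short, which counts as a hit. The ring of the product then has C7-C3 at 1.52 Å at the product end of the path and C1-C5 at 1.51 Å.

The charges are IAO charges and the bond orders are of Wiberg's kind, in the IAO basis, at B3LYP-D3(BJ)/def2-SVP. For the two forming bonds, the saddle point carries C7-C3 with a bond order of 0.14 at the transition state and C1-C5 with a bond order of 0.22. The bonds already present in the partners stand at C3-C5 with a bond order of 2.53 and N2-C1 with a bond order of 1.35. Along the whole path, C7-C3 stands at 13% of its change in bond order, and C1-C5 stands at 20% of its change in bond order. The two forming bonds have made 16% of their change in bond order on average. The blind forecast that the transition state would be early holds: this is an early transition state. Charge also moves between the partners at this point: partner A has given up 0.16 e of charge at the transition state, and partner B has taken up 0.16 e of charge at the transition state.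

The setting, unless another is named: free energy (low modes after Grimme, 1 atm), ωB97M-V/def2-TZVP//B3LYP-D3(BJ)/def2-SVP, the gas phase, with a barrier measured from the complex of the two partners. The frontier orbitals place the HOMO of partner A at -4.2 eV at B3LYP-D3(BJ)/def2-SVP and the LUMO of partner B at 0.1 eV at B3LYP-D3(BJ)/def2-SVP. The frontier orbitals of the other pairing are the HOMO of partner B at -8.2 eV at B3LYP-D3(BJ)/def2-SVP and the LUMO of partner A at -0.9 eV at B3LYP-D3(BJ)/def2-SVP. The gap from the HOMO of partner A to the LUMO of partner B at B3LYP-D3(BJ)/def2-SVP, 4.3 eV, is smaller than the gap from the HOMO of partner B to the LUMO of partner A at B3LYP-D3(BJ)/def2-SVP, 7.3 eV. Bending the partners into their saddle-point shapes has a price. Partner A needs 3.9 kcal/mol of electronic energy to distort partner A into its transition-state shape at B3LYP-D3(BJ)/def2-SVP in the gas phase. Partner B needs 6.8 kcal/mol of electronic energy to distort partner B into its transition-state shape at B3LYP-D3(BJ)/def2-SVP in the gas phase. Against these costs stands an electronic interaction energy of -17.8 kcal/mol between the two distorted partners at the transition state at B3LYP-D3(BJ)/def2-SVP in the gas phase. The complete step carries a reaction energy of -73.9 kcal/mol at ωB97M-V/def2-TZVP//B3LYP-D3(BJ)/def2-SVP in the gas phase, in free energy (low modes after Grimme, 1 atm), between the minima at the two ends of the path. The remaining question is how high the saddle point stands, and the calculation gives a barrier of 4.8 kcal/mol at ωB97M-V/def2-TZVP//B3LYP-D3(BJ)/def2-SVP in the gas phase, in free energy (low modes after Grimme, 1 atm), above the complex of the two partners. The blind forecast of 14.0 kcal/mol for the barrier in free energy (low modes after Grimme, 1 atm) above the complex of the two partners at ωB97M-V/def2-TZVP//B3LYP-D3(BJ)/def2-SVP in the gas phase proved 9.2 kcal/mol too high.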